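Bonds to make and break in `[N-:3]=[N+:2]=[O:6].CC(C)C[CH:5]=[CH2:8]>>CC(C)C[C@H:5]1[O:6][N:2]=[N:3][CH2:8]1`.

The step drawn here, read from left to right, is a 1,3-dipolar cycloaddition of nitrous oxide to an alkene.

To make: O6-C5, which puts the oxygen on the alkene carbon that carries the substituent, and N3-C8, which puts the end nitrogen on the methylene end. To lose: the double bonds at O6-N2 and C5-C8, and each drops to a single bond. On the left, nitrous oxide is a chain of three atoms, N3, N2 and O6, with a formal negative charge on the end atom N3 and a formal positive charge on the central N2. Its partner is an alkene with a terminal double bond: C8 is the methylene end, and C5 carries one hydrogen and an isobutyl group. On the right stands one neutral molecule, a five-membered ring of C5, O6, N2, N3 and C8, with a double bond between N2 and N3. C5 is now a stereocentre, drawn as one configuration, and it keeps the isobutyl group.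

Electronic energies in the gas phase are used throughout; both levels are run on one set of geometries, from B3LYP-D3(BJ)/def2-SVP; reaction energies are differences between the separate, relaxed molecules of the two sides.

At B3LYP-D3(BJ)/def2-SVP this step's reaction energy is -9.2 kcal/mol; at ωB97M-V/def2-TZVP it is -13.5 kcal/mol: a shift of -4.3 kcal/mol.

Among the 152 steps counted for this class, the median shift is -5.0 kcal/mol, with eight of ten between -6.2 kcal/mol and -3.9 kcal/mol; this step, one of those counted, lies inside that span.

Given a further step of the class, take 5.0 kcal/mol off the value at B3LYP-D3(BJ)/def2-SVP, and the result estimates its reaction energy at ωB97M-V/def2-TZVP, give or take 1.2 kcal/mol, as far as that span reaches from the median; the margin tells how well the one level can stand in for the other in this class, not how accurate either is.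

This step by the rule: -9.2 kcal/mol less 5.0 kcal/mol comes to -14.2 kcal/mol; at ωB97M-V/def2-TZVP the calculation gives -13.5 kcal/mol; the difference, 0.7 kcal/mol, is inside the margin.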